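`C[Si](C)(C)C[C@H:9]1[CH:1]=[CH:5][CH2:4][N:7]=[N:8]1>>C[Si](C)(C)C/[CH:9]=[CH:1]\[CH:5]=[CH2:4].[N:7]#[N:8]`

`c1cc([C@@H:9]2[CH:1]=[CH:5][CH2:4][N:7]=[N:8]2)co1>>c1cc(/[CH:9]=[CH:1]\[CH:5]=[CH2:4])co1.[N:8]#[N:7]`

The pair shown is made of two reactions of a single class: from left to right as drawn, a retro-Diels-Alder loss of dinitrogen from a 3,6-dihydropyridazine to a diene each time.

One group is all that changes between the two structures: the (trimethylsilyl)methyl member carries a (trimethylsilyl)methyl group on C9, and the 3-furyl member carries a 3-furyl group there. On the left-hand side of each reaction stands one molecule with a six-membered ring. Going round that ring, the atoms run C9, C1, C5, C4, N7, N8, with double bonds at C1-C5 and N7-N8. On the right-hand side stand two molecules, an open-chain diene and dinitrogen. Two bonds break, C9-N8 and C4-N7. C9-C1 rises to a double bond, and so does C5-C4. N7-N8 rises to a triple bond, and C1-C5 drops to a single bond. In the (trimethylsilyl)methyl member a methylene carbon is bonded to C9, and that carbon carries the silicon with its three methyl groups. In the 3-furyl member a carbon of the furan ring is bonded to C9. On both sides the group sits on C9, an atom whose bonds change: on the left C9 is bonded to N8, on the right it is one end of the diene. C1 and N8 stand next to C9, while C5, C4 and N7 lie further off.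

Reactants and products keep the structures optimised at B3LYP-D3(BJ)/def2-SVP, at whichever level their energy is computed; what is compared throughout is the electronic reaction energy in the gas phase; for both members the reaction energy is taken between the separate, relaxed molecules of the two sides, right-hand side less left-hand side; lower means further towards the negative; at 1.0 kcal/mol or less apart, two reaction energies are too close to call.

At B3LYP-D3(BJ)/def2-SVP the (trimethylsilyl)methyl member shows a reaction energy of -33.2 kcal/mol, the 3-furyl member one of -36.5 kcal/mol; the difference comes to 3.3 kcal/mol, and the lower value belongs to the 3-furyl member.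

The reaction energies at ωB97M-V/def2-TZVP are -37.7 kcal/mol (the (trimethylsilyl)methyl member) and -39.5 kcal/mol (the 3-furyl member); the two differ by 1.8 kcal/mol, with the 3-furyl member the lower.

The difference, the 3-furyl member's reaction energy less the (trimethylsilyl)methyl member's, is itself a reaction energy: that of a formal exchange, the 3-furyl member's reaction run forwards and the (trimethylsilyl)methyl member's run backwards.

From B3LYP-D3(BJ)/def2-SVP to ωB97M-V/def2-TZVP, -4.5 kcal/mol is the shift of the (trimethylsilyl)methyl member's reaction energy and -3.0 kcal/mol that of the 3-furyl member's: the difference goes from -3.3 kcal/mol to -1.8 kcal/mol, a change of 1.5 kcal/mol.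

For this class the count runs over 315 pairs, which draw on 253 reactions: a reaction energy shifts by 4.5 kcal/mol in the median, a difference by 0.5 kcal/mol (sizes only); eight in ten differences change by 1.2 kcal/mol at most; of 240 pairs with a lower member at B3LYP-D3(BJ)/def2-SVP, that member is still the lower at ωB97M-V/def2-TZVP in 201, the other one in none, and the call is too close in 39; this pair was itself counted.

On a further pair from this class, estimate the difference at ωB97M-V/def2-TZVP by the one at B3LYP-D3(BJ)/def2-SVP; eight times out of ten the two lie within 1.2 kcal/mol; in 201 of the 240 ranked pairs the lower member stays the same; single reaction energies are shifted at least twice as much, 4.5 kcal/mol against 0.5 kcal/mol in the median; agreement between the two settings is counted; the accuracy of either level is a separate matter.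

This pair's own difference changes by 1.5 kcal/mol between the two settings, outside the rule's 1.2 kcal/mol; the 3-furyl member stays the lower member, at B3LYP-D3(BJ)/def2-SVP and at ωB97M-V/def2-TZVP.

How often such an estimate holds was counted on some computed cases of the class; for further cases it may hold less often.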